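Which bonds have to be made and broken in `C[N:6]=[C:8]=Nc1ccc([N+](=O)[O-])cc1.[O:4]=[CH:2][OH:3]>>C[NH:6]/[C:8](=N/c1ccc([N+](=O)[O-])cc1)[O:4][CH:2]=[O:3]`, and what can its barrier teach me?

N6-H3 and C8-O4 have to be made, and O3-H3 has to be broken. The step drawn here, read from left to right, is an addition of a carboxylic acid to a carbodiimide over a ring of six, giving the O-acylisourea.

Take the carbodiimide to begin with. C8 stands between two nitrogens, with a double bond to each, and bears no hydrogen. N6 bears a methyl group. The other nitrogen bears a phenyl ring, and that ring carries a nitro group para to the nitrogen. The acid partner is formic acid. C2 bears one hydrogen, a double bond to O4 and a single bond to O3, and O3 bears H3.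

Now read across the arrow. H3 passes from O3 to N6, and N6 ends up as a nitrogen with one hydrogen. The oxygen that bonds to C8 is O4, the carbonyl oxygen of the acid. O4-C2 drops to a single bond, C2-O3 rises to a double bond, and N6-C8 drops to a single bond. O3, the hydroxyl oxygen of the acid, is the carbonyl oxygen of the product. In the product O4 bridges C2 and C8, and a formyl group, made up of C2 with its hydrogen and O3, stands on O4.

A solvent model enters by single points alone, on the geometries optimised in the gas phase; each barrier stands above the separated molecules; barriers are told in electronic energy, at B3LYP-D3(BJ)/def2-SVP. For this step the calculation gives a barrier of 6.7 kcal/mol in a conductor-like polarizable continuum model of acetonitrile and of 7.3 kcal/mol in the SMD (solvation model based on density) continuum model of acetonitrile, a shift of +0.6 kcal/mol with the change of model. With 69 steps of this class counted, the shifts centre on a median of +0.8 kcal/mol, with eight of ten inside +0.5 kcal/mol to +1.2 kcal/mol; this step belongs to those counted and lies within that span. When a further step of the class is taken up, its barrier in the conductor-like model of acetonitrile plus 0.8 kcal/mol stands for the one in the SMD model of acetonitrile; the margin that goes with the estimate is 0.4 kcal/mol (so far does the span reach from its median); the margin speaks of the shift alone and leaves open whether either model is right. On the present step 6.7 kcal/mol plus 0.8 kcal/mol comes out at 7.5 kcal/mol, while the SMD model of acetonitrile gives 7.3 kcal/mol, a distance of 0.2 kcal/mol, inside the margin; the barrier in the conductor-like model of acetonitrile, left as it is, lies 0.6 kcal/mol from the value computed in the SMD model of acetonitrile. On the same geometries the more reliable ωB97M-V/def2-TZVP puts this step's gas-phase barrier 6.8 kcal/mol higher than B3LYP-D3(BJ)/def2-SVP does.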